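The pentafluorophenyl member `N#C[C:4]1(C#N)[CH2:5][N:9]1c1c(F)c(F)c(F)c(F)c1F` and the phenyl member `N#C[C:4]1(C#N)[CH2:5][N:9]1c1ccccc1` each contain a three-membered ring of one nitrogen and two carbons. In that ring, C4 carries two cyano groups, C5 is a methylene end, and N9 carries the aryl group. The step opens the ring: C4-C5 breaks and N9-C5 rises to a double bond. The products are drawn as `[CH2:5]=[N+:9](c1c(F)c(F)c(F)c(F)c1F)[C-:4](C#N)C#N` and `[CH2:5]=[N+:9](c1ccccc1)[C-:4](C#N)C#N`, with a negative charge on C4 and a positive charge on N9. The one change is the aryl ring on N9, phenyl in one member and pentafluorophenyl in the other. It stands directly on a reacting atom, though on neither carbon of the bond that breaks.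

From the structures alone, the forecaster reasoned that N9 would take on positive charge as C4-C5 stretched. The forecaster mistakenly supposed that a phenyl ring would share that charge by donating pi density toward the nitrogen, but N9 keeps a full octet and no resonance form moves its charge into the phenyl. On that premise, the forecaster judged that the five fluorines would make the other ring a much worse donor. That ring should destabilise the growing positive charge. In the closed ring the forecaster expected the fluorinated group to accept the nitrogen lone pair more strongly and to stabilise the reactant. Both effects should raise the barrier of the pentafluorophenyl member. The forecaster concluded that the phenyl member would have the lower barrier, and it guessed a definite figure for the gap.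

What follows is electronic energy at ωB97M-V/def2-TZVP on geometries from B3LYP-D3(BJ)/def2-SVP in the gas phase wherever nothing else is named, with each barrier counted from the reactant at its lowest located minimum. The blind forecast that the phenyl member would have the lower barrier holds: the barrier in electronic energy above the reactant at its lowest located minimum at ωB97M-V/def2-TZVP//B3LYP-D3(BJ)/def2-SVP in the gas phase for the pentafluorophenyl member, 38.5 kcal/mol, is higher than that for the phenyl member, 32.3 kcal/mol. On the size of the difference, the blind forecast of 3.0 kcal/mol for the gap by which the phenyl member would lie below the other, both barriers taken in electronic energy above the reactant at its lowest located minimum at ωB97M-V/def2-TZVP//B3LYP-D3(BJ)/def2-SVP in the gas phase, came out 3.2 kcal/mol too small. The barrier in electronic energy above the reactant at its lowest located minimum at ωB97M-V/def2-TZVP//B3LYP-D3(BJ)/def2-SVP in the gas phase of the phenyl member lies 6.2 kcal/mol below that of the pentafluorophenyl member.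

At each transition state the inquiry begins at the bond that breaks, C4-C5. The bond orders are of Wiberg's kind, in the IAO basis, at B3LYP-D3(BJ)/def2-SVP. How far each member has taken that bond comes next. C4-C5 has made 62% of its change in bond order at the transition state of the pentafluorophenyl member, and C4-C5 has made 57% of its change in bond order at the transition state of the phenyl member. Where each saddle point stands on the path is a separate question. The transition state of the pentafluorophenyl member is late, and the transition state of the phenyl member is central.

The step ends at the open products, and the two ends of the path can be compared as well. The reaction energy in electronic energy between the separate, relaxed molecules of the two sides at ωB97M-V/def2-TZVP//B3LYP-D3(BJ)/def2-SVP in the gas phase for the pentafluorophenyl member, 10.8 kcal/mol, is higher than that for the phenyl member, 6.5 kcal/mol. With the method that supplied the geometries, the barrier in electronic energy above the reactant at its lowest located minimum at B3LYP-D3(BJ)/def2-SVP in the gas phase for the phenyl member, 24.3 kcal/mol, is lower than that for the pentafluorophenyl member, 29.2 kcal/mol.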